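What does replacing a trifluoromethyl group with a trifluoromethoxy group do to the barrier of this cycloaddition?

Let us begin with the drawing. The trifluoromethoxy member is `C1CC1[N+:6](=[CH2:4])[O-:3].FC(F)(F)OC[C:1]#[CH:8]>>FC(F)(F)OC[C:1]1=[CH:8][O:3][N:6](C2CC2)[CH2:4]1`, and the trifluoromethyl member is `C1CC1[N+:6](=[CH2:4])[O-:3].FC(F)(F)C[C:1]#[CH:8]>>FC(F)(F)C[C:1]1=[CH:8][O:3][N:6](C2CC2)[CH2:4]1`. Both use the same nitrone, `[CH2:4]=[N+:6]([O-:3])C1CC1`, with a cyclopropyl group on N6, a methylene end at C4 and a formal negative charge on O3. On the alkyne side, C8 carries a hydrogen. C1 carries a methylene, and that methylene carries the trifluoromethoxy group in one member and the trifluoromethyl group in the other. The change therefore sits one atom beyond a reacting atom. Two bonds form, C4-C1 and O3-C8, and a five-membered ring closes. C4-N6 drops to a single bond, and the triple bond between C1 and C8 is drawn as a double bond in the product.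

What could one say before any calculation? The forecaster reasoned that neither group was conjugated with the triple bond. Both would then act by induction through the methylene. Both were expected to withdraw electrons strongly and to a closely similar degree. The forecaster argued that this pull would be muted by the saturated carbon. The ether oxygen was thought to add slightly to the withdrawal. The forecaster concluded that the two barriers would be about the same, with the trifluoromethoxy member slightly below the other.

Unless something else is named, barriers are counted from the separated molecules and given in electronic energy, in the gas phase, at ωB97M-V/def2-TZVP//B3LYP-D3(BJ)/def2-SVP. The blind forecast that the two barriers would come out about the same does not hold: the barrier in electronic energy above the separated molecules at ωB97M-V/def2-TZVP//B3LYP-D3(BJ)/def2-SVP in the gas phase for the trifluoromethyl member, 13.7 kcal/mol, is higher than that for the trifluoromethoxy member, 12.3 kcal/mol. On the size of the gap, the blind forecast of 0.4 kcal/mol for the gap between the two barriers in electronic energy above the separated molecules at ωB97M-V/def2-TZVP//B3LYP-D3(BJ)/def2-SVP in the gas phase came out 1.0 kcal/mol too small. In the computed energies, the barrier in electronic energy above the separated molecules at ωB97M-V/def2-TZVP//B3LYP-D3(BJ)/def2-SVP in the gas phase of the trifluoromethoxy member lies 1.4 kcal/mol below that of the trifluoromethyl member.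

Now we can look inside the transition states. Charges are IAO charges and bond orders are Wiberg bond orders in the IAO basis, at B3LYP-D3(BJ)/def2-SVP. The changed group hangs on the methylene at C1, and the new bond at C1 is C4-C1, while O3-C8 closes at the other alkyne end. C4-C1 and O3-C8 are about equally far along at the transition state of the trifluoromethoxy member. How evenly do the forming bonds change in each member? The trifluoromethoxy member has a synchronicity of 0.97 at the transition state of the trifluoromethoxy member, and the trifluoromethyl member has a synchronicity of 0.92 at the transition state of the trifluoromethyl member. Where on the path do these saddle points stand? The transition state is early in both members. Next come the progress of the forming bonds and the charges on the four atoms that take part in them. The two members are about the same in the mean share of their change in bond order that the two forming bonds have made, the charge on C4, the charge on O3, the charge on C1 and the charge on C8, all at the transition state.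

The step ends in `FC(F)(F)OCC1=CON(C2CC2)C1` and `FC(F)(F)CC1=CON(C2CC2)C1`, and the reaction energy in electronic energy between the separate, relaxed molecules of the two sides at ωB97M-V/def2-TZVP//B3LYP-D3(BJ)/def2-SVP in the gas phase for the trifluoromethyl member, -51.9 kcal/mol, is higher than that for the trifluoromethoxy member, -53.9 kcal/mol. One more pair of barriers belongs here: the barrier in electronic energy above the separated molecules at B3LYP-D3(BJ)/def2-SVP in the gas phase for the trifluoromethyl member, 8.0 kcal/mol, and that for the trifluoromethoxy member, 7.5 kcal/mol, are about the same.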